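Let us start with what is drawn on the board: `C[Si](C)(C)[N:9]=[N+:1]=[N-:5].C/[CH:4]=[CH:8]\C=O>>C[Si](C)(C)[N:9]1[N:1]=[N:5][C@@H:8](C=O)[C@H:4]1C`. The azide `C[Si](C)(C)[N:9]=[N+:1]=[N-:5]` carries a trimethylsilyl group, with silicon bonded directly to N9. N1 stands in the middle of the azide chain, and N5 is its terminal nitrogen. The partner `C/[CH:4]=[CH:8]\C=O` has a methyl group on C4 and the aldehyde group on C8. Two bonds form, N9-C4 and N5-C8. C4-C8 drops to a single bond, and so does N9-N1. The product `C[C@@H]1[C@H](C=O)N=NN1[Si](C)(C)C` is a ring of five atoms.

Now we make one change. We slip a methylene group between silicon and N9, and the azide becomes `C[Si](C)(C)C[N:9]=[N+:1]=[N-:5]`. The alkene stays as it was. The group that varies stands on N9, a reacting atom itself. We call the two the trimethylsilyl member and the (trimethylsilyl)methyl member.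

What might we anticipate from the drawings alone? The forecaster reasoned that silicon directly on N9 would drain the nitrogen lone pair and leave N5 less nucleophilic. It also reasoned that a silicon one carbon away would donate into the azide and make N5 more nucleophilic toward the electron-poor alkene. The forecaster expected the group directly on N9 to pass close to the methyl on C4 as that bond forms, and it expected the methylene spacer to move that group away. The forecaster concluded that the (trimethylsilyl)methyl member would have the lower barrier, and it guessed a definite size for the gap.

A word on the energies: unless something else is named, an energy here is an electronic energy at ωB97M-V/def2-TZVP on geometries from B3LYP-D3(BJ)/def2-SVP in the gas phase and a barrier is counted from the separated molecules. The blind forecast that the (trimethylsilyl)methyl member would have the lower barrier holds: the barrier in electronic energy above the separated molecules at ωB97M-V/def2-TZVP//B3LYP-D3(BJ)/def2-SVP in the gas phase for the (trimethylsilyl)methyl member, 15.3 kcal/mol, is lower than that for the trimethylsilyl member, 18.9 kcal/mol. As for the size of the gap, the blind forecast of 3.0 kcal/mol for the gap by which the (trimethylsilyl)methyl member would lie below the other, both barriers taken in electronic energy above the separated molecules at ωB97M-V/def2-TZVP//B3LYP-D3(BJ)/def2-SVP in the gas phase, came out 0.6 kcal/mol too small, which counts as a hit. Setting the two members side by side, the barrier in electronic energy above the separated molecules at ωB97M-V/def2-TZVP//B3LYP-D3(BJ)/def2-SVP in the gas phase of the (trimethylsilyl)methyl member lies 3.6 kcal/mol below that of the trimethylsilyl member.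

Where do we look now? We go to the transition states, and to the new bond at the atom that carries the change. N9-C4 at the transition state of the trimethylsilyl member, 1.98 Å, is shorter than that bond at the transition state of the (trimethylsilyl)methyl member, 2.02 Å. Next we set the two forming bonds against each other within each member. N9-C4 at the transition state of the trimethylsilyl member, 1.98 Å, is shorter than N5-C8, 2.21 Å. N5-C8 at the transition state of the (trimethylsilyl)methyl member, 2.24 Å, is longer than N9-C4, 2.02 Å.

We move on to the charges. By bond order is meant the Wiberg bond order in the IAO basis, by charge the IAO charge, at B3LYP-D3(BJ)/def2-SVP. On the atom that carries the group, the charge on N9 at the transition state of the trimethylsilyl member, -0.41 e, is more negative than that at the transition state of the (trimethylsilyl)methyl member, -0.16 e. For the other reacting atoms, the two members are about the same in the charge on N5, the charge on C4 and the charge on C8, all at the transition state. Where does each saddle point sit along its path? The transition state of the trimethylsilyl member is central, and the transition state of the (trimethylsilyl)methyl member is early.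

And where does the step end? The reaction energy in electronic energy between the separate, relaxed molecules of the two sides at ωB97M-V/def2-TZVP//B3LYP-D3(BJ)/def2-SVP in the gas phase for the (trimethylsilyl)methyl member, -30.4 kcal/mol, is lower than that for the trimethylsilyl member, -21.6 kcal/mol. Back at the board, we finish with the other pair of barriers: the barrier in electronic energy above the separated molecules at B3LYP-D3(BJ)/def2-SVP in the gas phase for the (trimethylsilyl)methyl member, 9.0 kcal/mol, is lower than that for the trimethylsilyl member, 13.8 kcal/mol.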